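Which bonds change in the step `C=CC(C)(N)[C:9](N)=[O:3].[H][H]>>C=CC(C)(N)[CH:9](N)[OH:3]`, and what is its barrier? C9-Ha and O3-Hb have to form, Hb-Ha has to break, and C9-O3 drops to a single bond. Its class: steps of two public data sets, computed anew, in which bonds between the same elements form, break and change their order in the same pattern.

The organic reactant, `C=CC(C)(N)[C:9](N)=[O:3]`, is a primary amide. C9 is its carbonyl carbon: it carries O3 through a double bond, and through single bonds it carries an amino nitrogen and one neighbouring carbon. C9 bears no hydrogen, and O3, bonded to C9 alone, bears none either. The neighbouring carbon carries four different groups: a vinyl group, a methyl group, a second amino group and the carbonyl carbon C9. The structures show no configuration at this centre. The carbon-carbon double bond of the vinyl group stands in reactant and product alike, as do the methyl group and both amino groups. The other reactant, `[H][H]`, is molecular hydrogen, whose atoms Hb and Ha are bonded only to each other. Neither reactant carries a formal charge.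

The two hydrogen atoms add across one bond of the amide in the same step: Ha at C9 and Hb at O3. At the saddle point the reacting atoms C9, O3, Hb and Ha form a ring of four atoms. The product, `C=CC(C)(N)[CH:9](N)[OH:3]`, has C9-Ha and O3-Hb as its new bonds. C9 now bears a hydrogen, a hydroxyl oxygen, an amino nitrogen and the neighbouring carbon, all through single bonds, and O3 is the oxygen of that hydroxyl group.

Counted from the separated molecules: electronic energies, gas phase, geometries from B3LYP-D3(BJ)/def2-SVP throughout. 70.0 kcal/mol at B3LYP/def2-SVP, 67.3 kcal/mol at B3LYP-D3(BJ)/def2-SVP: this step's barrier moves by -2.7 kcal/mol between the two. The class's own record, 44 steps computed alike: a median move of -2.2 kcal/mol, eight of ten from -2.7 kcal/mol to -1.7 kcal/mol: this step lies at the lower edge of that span. The barrier at B3LYP/def2-SVP with the class's median added came within 0.5 kcal/mol of the barrier at B3LYP-D3(BJ)/def2-SVP in eight of ten or more of these steps: allow for as much on a next step of the class. This step's own sum, 67.8 kcal/mol, misses its barrier at B3LYP-D3(BJ)/def2-SVP by 0.5 kcal/mol: within the allowance; with nothing added the two barriers lie 2.7 kcal/mol apart; this step is one of the 44 steps counted.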